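`C[CH:6]=[CH2:2].CN1N[CH2:4][C:3]1=O`

Which groups sit at the reacting atoms? Propene brings a carbon-carbon double bond with a methyl group and a hydrogen on C6 and two hydrogens on C2. Its partner is a four-membered ring of two nitrogens and two carbons, in which C3 is a carbonyl carbon bonded to the nitrogen that carries a methyl group, and C4 is a methylene carbon bonded to the nitrogen that carries a hydrogen. The reaction as drawn is `C[CH:6]=[CH2:2].CN1N[CH2:4][C:3]1=O>>CN1N[CH2:4][CH:6](C)[CH2:2][C:3]1=O`.

This step is classed by the bonds that change in it: two carbon-carbon bonds form, a carbon-carbon bond breaks and a carbon-carbon double bond becomes a single bond; the other members are steps that start from two molecules, taken from a public data set and computed anew, that share this pattern. The sorting looks at the changing bonds and at which of them share an atom, at nothing beyond in the molecules; the members hold up to 10 non-hydrogen atoms.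

Which bonds change, and between which atoms? C6-C4 forms, joining the methyl-bearing alkene carbon to the ring methylene. C2-C3 forms, joining the methylene end of propene to the carbonyl carbon. C4-C3 is the ring bond that breaks, and C6-C2 drops to a single bond.

What do the reacting atoms make at the saddle point? There C2, C3, C4 and C6 form a ring of four atoms.

What is new in the product? It is a six-membered ring of two nitrogens and four carbons, in which the two former alkene carbons lie between C3 and C4. C3 now bears C2 in place of C4, and C4 bears C6 in place of C3. C6 bears the methyl group, a hydrogen, C2 and C4, and C2 is a methylene group bonded to C3 and C6.

One level throughout, B3LYP-D3(BJ)/def2-SVP, geometries and harmonic frequencies included; 298.15 K, ideal gases at 1 atm each; in this class two molecules meet at the saddle point; each barrier is taken from the separated molecules. Zero-point energy, thermal enthalpy and entropy all change on the way up; the first two changes, and minus the temperature times the third, make the electronic barrier a free energy of activation. This step's barrier: 70.8 kcal/mol in electronic energy, 83.6 kcal/mol in free energy; the correction is +12.8 kcal/mol. Two molecules become one unit at the saddle point, so free motion turns into vibration: the entropy term alone comes to +13.2 kcal/mol. Over 186 counted steps of the class: a median correction of +13.8 kcal/mol, +12.2 kcal/mol to +15.2 kcal/mol for four in five; this step's correction lies inside that range. To estimate a further step of this class, add 13.8 kcal/mol to its electronic barrier and expect to be within 1.6 kcal/mol, as for at least four in five counted steps. The rule's answer for this step is 84.6 kcal/mol, the calculated barrier 83.6 kcal/mol; they part by 1.0 kcal/mol: inside the margin.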